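In `O=[C:6]1[CH2:4][CH2:2][N:5]1c1ccc(Cl)cc1>>O=[C:6]=[N:5]c1ccc(Cl)cc1.[CH2:4]=[CH2:2]` the bonds to account for are C4-C6 and C2-N5, and both break. As drawn, from left to right, this step is a [2+2] cycloreversion of a beta-lactam to an alkene and an isocyanate.

The molecule on the left is a four-membered lactam ring whose nitrogen carries a para-chlorophenyl group. In that ring C6 is the carbonyl carbon, N5 the amide nitrogen, and C4 and C2 are methylene carbons. C4-C6 ties one methylene to the carbonyl carbon and C2-N5 ties the other methylene to the nitrogen; these two bonds share no atom. The right side holds two molecules, the para-chlorophenyl isocyanate `O=[C:6]=[N:5]c1ccc(Cl)cc1` and ethylene `[CH2:4]=[CH2:2]`. C4-C2 rises to a double bond, and those two carbons make up the ethylene. N5-C6 rises to a double bond, and these two atoms become the nitrogen and the carbon of the isocyanate group. Neither double bond joins atoms that were apart in the lactam: each stands where the ring already had a single bond. The ring itself is gone on the right side. As for what sits at the reacting atoms, C4 and C2 each carry two hydrogens and no substituent, C6 carries the oxygen, and N5 carries the benzene ring, with the chlorine para to N5.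

The geometries, the harmonic frequencies and the energies all come from one level, B3LYP-D3(BJ)/def2-SVP in the gas phase; a reaction energy here is the product side's energy less the reactant side's, taken between the separate, relaxed molecules of the two sides; in this class one molecule becomes two; 298.15 K, every species an ideal gas at 1 atm. A correction of -16.4 kcal/mol leads from this step's reaction energy of 21.1 kcal/mol in electronic energy to 4.7 kcal/mol in free energy. By itself the entropy term is -13.3 kcal/mol: each of the two products has translation and rotation of its own, where the one reactant had a single share; the rest of the correction, -3.1 kcal/mol, is zero-point energy and thermal enthalpy. Class aside, over 8,144 computed steps in which one molecule becomes two, none larger than 24 non-hydrogen atoms, the correction has a median of -15.1 kcal/mol, and four in five lie between -17.1 kcal/mol and -13.3 kcal/mol; for a similar step of a class not counted here: take 15.1 kcal/mol off its electronic reaction energy; margin 2.0 kcal/mol. That margin comes from the steps counted, most of which lose a small molecule, and does not hold for every class: many steps that split a molecule take off about 18 kcal/mol. For the 46 steps counted in this class alone the correction has a median of -16.8 kcal/mol and spans -17.9 kcal/mol to -16.2 kcal/mol in four cases of five; this step lies inside that range. With the class known, take 16.8 kcal/mol off a further step's electronic reaction energy to get the one in free energy, with a margin of 1.1 kcal/mol, that range's farthest reach from its median; it is the correction's spread that the margin measures: how accurate the reaction energy is at this level is another matter. For this step the coarser estimate is 6.0 kcal/mol, the computed value 4.7 kcal/mol: 1.3 kcal/mol away, inside the coarser rule's margin of 2.0 kcal/mol. With the class known, 21.1 kcal/mol less 16.8 kcal/mol comes to 4.3 kcal/mol, which leaves 0.4 kcal/mol to the computed 4.7 kcal/mol, inside the class's margin of 1.1 kcal/mol; here the class's rule comes nearer.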